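At the reactant end of the path, with every bond still as drawn on the left, the whole step reads `C1COC([C:3](/[CH:4]=[CH:1]\[CH:5]=[CH2:8])=[O:7])O1>>C1COC([C:3]2=[CH:4][CH:1]=[CH:5][CH2:8][O:7]2)O1`. The step drawn here, read from left to right, is a 6 pi electrocyclic ring closure.

The reactant, `[CH2:8]=[CH:5]/[CH:1]=[CH:4]\[C:3](=[O:7])C1OCCO1`, is an open-chain ketone, and the quickest way to read it is to walk along the chain from the carbonyl group. C3 carries the doubly bonded oxygen O7. C3 is joined by a single bond to C4. C4 and C1 share a double bond, drawn with C3 and C5 on the same side. C1 is joined by a single bond to C5, and C5 and C8 share a second double bond. Counting O7, C3, C4, C1, C5 and C8 gives a run of six atoms, with O7 at one end and C8 at the other.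

Now for what the reacting atoms bear. C8 is the methylene end of the chain, with two hydrogens. C5, C1 and C4 each carry one hydrogen and nothing else. O7 is bonded to C3 alone. C3 carries the one substituent of the chain, a five-membered dioxolane ring, attached through its acetal carbon, the carbon standing between the two ring oxygens.

The one new connection is C8-O7: the chain end bonds to the carbonyl oxygen, and a ring closes. The other changes run around that ring. C3-O7 drops to a single bond. C4-C3 rises to a double bond. C1-C4 drops to a single bond. C5-C1 rises to a double bond. C8-C5 drops to a single bond. Three double bonds stand in the chain of the reactant, and two stand in the ring of the product, beside the new C8-O7.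

The product, `[CH:1]1=[CH:5][CH2:8][O:7][C:3](C2OCCO2)=[CH:4]1`, has a six-membered ring of five carbons and one oxygen, running O7, C3, C4, C1, C5, C8. O7 now stands between C3 and C8. C8 still has its two hydrogens and is the saturated ring carbon. C3 is doubly bonded to C4 and singly bonded to O7, which makes the product a cyclic enol ether. The dioxolane ring stands unchanged in both structures, joined to C3 through its acetal carbon.

How far a bond has come means the share that it has made of its change in Wiberg bond order between the path's two ends; energies are electronic, at B3LYP-D3(BJ)/def2-SVP, in the gas phase, counted from the minimum at the reactant end of the path. The barrier comes to 15.6 kcal/mol, the reaction energy to -5.4 kcal/mol. The saddle point has C8-O7 at 1.98 Å (bond order 0.38). There the forming bond has come 38% of its way; in its class, 174 steps computed alike, the median is 40% and eight of ten lie between 37% and 41%: this step lies at the lower edge of that span, within a point of its end. Cut in two at their median reaction energy, -22.7 kcal/mol, these steps part so: the more downhill half has its saddle points at a median of 41%, the other half at 39%: 2 points apart, the more downhill half the further along, but step by step the tie is weak (a correlation of -0.45 between reaction energy and progress; short of -0.50): in this class the two halves do not part clearly; this step is of the less downhill half. Its class beside two others computed alike, in the order of their median reaction energies; each gives that median and the median of how far the bonds have come at the saddle points: 258 steps of the kind a 1,3-dipolar cycloaddition of an azomethine ylide to an alkene: -43.0 kcal/mol, 27%; this step's own class, 174 steps: -22.7 kcal/mol, 40%; 58 steps of the kind a 1,5-electrocyclisation of a vinyldiazo compound to a 3H-pyrazole: -2.4 kcal/mol, 41%. Eight of ten or more of the steps of this step's class keep within 3 points of its median; allow for as much on a next step of the class. At the more reliable ωB97M-V/def2-TZVP the median reaction energy for the 1,3-dipolar cycloaddition of an azomethine ylide to an alkene would be about -52 kcal/mol in place of -43.0 kcal/mol. At ωB97M-V/def2-TZVP the median reaction energy for the 1,5-electrocyclisation of a vinyldiazo compound to a 3H-pyrazole would be about -9 kcal/mol in place of -2.4 kcal/mol.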